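The problem as it is set. Given is the step `[H]/N=C(/N)C[CH:1](/[C:5](C)=N/[H])[NH2:6]>>[H]/N=C(/N)C[C-:1]=[NH2+:6].[H]/N=[CH:5]\C`. How high is the barrier, and where does the transition state stand between the two sides? On the convention of the answer: the level is B3LYP-D3/TZVP in the gas phase and the energies are given in electronic energy, unless something else is named; a barrier is counted from the reactant as the data set optimised it on its own. Bond orders and charges are ours, at B3LYP-D3(BJ)/def2-SVP on the geometries of the RGD1 data set; the energies are that set's own, at B3LYP-D3/TZVP; the set assigned the saddle point to this reaction with a trained classifier, and it reports no path followed from it at a DFT level.

I read the structures before anything else. In the reactant C1 carries four things: H1, the amino nitrogen N6, the imine carbon C5 and a methylene group that bears the amidine. C5 carries a methyl group and its imine nitrogen. On the product side there are two molecules. One keeps C1 and N6, and there C1 has neither H1 nor C5. The other keeps C5, which now bears the former H1.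

So I commit to the bonds. C1-C5 breaks. C1-H1 breaks. C5-H1 forms. The three reacting atoms C1, C5 and H1 make a ring of three atoms at the saddle point. C1-N6 is drawn single in the reactant and rises to a double bond in the product.

Next question: how high? The forecaster reasoned that this is a carbene insertion read backwards. It reasoned that the amino nitrogen makes the carbene fragment tolerable by lending its lone pair. The forecaster thought that giving up a strong carbon-carbon bond should cost a great deal all the same. It reasoned that the forward barrier should amount to the cost of the reaction plus whatever the insertion itself asks for.

I take the parts of that question one at a time. For the two sides the calculation gives a 54.2 kcal/mol reaction energy in electronic energy at B3LYP-D3/TZVP in the gas phase (between the molecules of the two sides, each as the data set optimised it on its own). For the way back it gives a 23.9 kcal/mol reverse barrier in electronic energy at B3LYP-D3/TZVP in the gas phase (above the separate products, each as the data set optimised it on its own). For the forward step it gives a barrier in electronic energy at B3LYP-D3/TZVP in the gas phase (above the reactant as the data set optimised it on its own) that comes to 78.2 kcal/mol. On the barrier: the blind forecast of 72.0 kcal/mol for the barrier in electronic energy at B3LYP-D3/TZVP in the gas phase (above the reactant as the data set optimised it on its own) was 6.2 kcal/mol too low.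

Next question: what does the three-membered ring look like? The forecaster pictured a carbon-carbon bond that would be clearly extended. It pictured H1 bridging the two carbons, and it expected H1 to be stretched away from C1 while staying on that side.

The calculation places the three distances at 1.51 Å for C5-H1 and 1.20 Å for C1-H1 and 2.40 Å for C1-C5 at the transition state. On the bond to hydrogen that breaks: the forecast of 1.40 Å for C1-H1 was 0.20 Å too long. On the carbon-carbon distance: the forecast of 2.20 Å for C1-C5 was 0.20 Å too short.

Distances are one measure. I want the bond orders too, and I fix the terms: by bond order is meant the Wiberg bond order in the IAO basis, by charge the IAO charge, at B3LYP-D3(BJ)/def2-SVP on the data set's geometries. The calculation gives a bond order of 0.40 for C1-C5 at the transition state and a bond order of 0.65 for C1-H1. The new bond shows a bond order of 0.27 for C5-H1, and the bond to nitrogen shows a bond order of 1.34 for C1-N6.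

How far has each bond come? On the two bonds that break: C1-C5 has made 58% of its change in bond order, and C1-H1 has made 29% of its change in bond order. On the bond that forms: C5-H1 has made 30% of its change in bond order. On the carbon-carbon bond against the new bond: at the transition state, C1-C5 is further along than C5-H1. On the unevenness the calculation gives a synchronicity of 0.75 at the transition state.

Last question: where does the saddle point stand as a whole? Over the ring, on average the three forming and breaking bonds stand at 39% of their change in bond order at the transition state. On its position: this is an early transition state.

Answer: a barrier of 78.2 kcal/mol in electronic energy at B3LYP-D3/TZVP in the gas phase (above the reactant as the data set optimised it on its own); an early transition state.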